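`C[C:3](=O)[O:7]/[CH:5]=[CH:2]\[CH:4]=[N:8]\Cc1ccccc1`

In the reactant an acetyl group sits on O7, O7 is bonded to C5 at one end of a carbon-carbon double bond, and C4 next along the chain bears the imine nitrogen N8, which carries a benzyl group. The step as drawn is `C[C:3](=O)[O:7]/[CH:5]=[CH:2]\[CH:4]=[N:8]\Cc1ccccc1>>C[C:3](=O)[N:8](Cc1ccccc1)/[CH:4]=[CH:2]\[CH:5]=[O:7]`. The step drawn here, read from left to right, is a 1,5-shift of an acyl group from oxygen to nitrogen. On the product side N8 bears both the acetyl group and the benzyl group, and O7 ends as the aldehyde oxygen on C5. N8-C3 forms and O7-C3 breaks. Along the chain, C2-C5 drops to a single bond, C4-C2 rises to a double bond, N8-C4 drops to a single bond, and C5-O7 rises to a double bond.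

The forecaster judged the imine nitrogen a reasonable nucleophile and the acyl carbon of the ester only moderately electrophilic. It expected a fair amount of charge separation to develop on the way to the saddle point. For the overall change, the forecaster reasoned that trading an ester for an amide would be favourable. It also expected the push-pull arrangement of the product to bring extra stabilisation. Both factors should point the same way, toward a downhill step.

How high is the saddle point above the reactant? What follows is electronic energy at ωB97M-V/def2-TZVP on geometries from B3LYP-D3(BJ)/def2-SVP in the gas phase wherever nothing else is named, with each barrier counted from the reactant at its lowest located minimum. The bare electronic energy comes first, and here the calculation finds a barrier in electronic energy above the reactant at its lowest located minimum at ωB97M-V/def2-TZVP//B3LYP-D3(BJ)/def2-SVP in the gas phase that comes to 14.1 kcal/mol. The blind forecast of 22.0 kcal/mol for the barrier in electronic energy above the reactant at its lowest located minimum at ωB97M-V/def2-TZVP//B3LYP-D3(BJ)/def2-SVP in the gas phase was 7.9 kcal/mol too high.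

With zero-point energy included, the computed value is a barrier in electronic energy with zero-point energy above the reactant at its lowest located minimum at ωB97M-V/def2-TZVP//B3LYP-D3(BJ)/def2-SVP in the gas phase that comes to 14.3 kcal/mol. Enthalpy comes next, with a barrier in enthalpy above the reactant at its lowest located minimum at ωB97M-V/def2-TZVP//B3LYP-D3(BJ)/def2-SVP in the gas phase that comes to 13.3 kcal/mol. The harmonic treatment of free energy brings a barrier in free energy (harmonic, 1 atm) above the reactant at its lowest located minimum at ωB97M-V/def2-TZVP//B3LYP-D3(BJ)/def2-SVP in the gas phase that comes to 17.5 kcal/mol.

The treatment of low modes after Grimme gives each vibration an entropy between that of a harmonic oscillator and that of a free rotor, closer to the rotor the softer the vibration, while zero-point energy and enthalpy stay harmonic. Treated in that way, the free energy yields a barrier in free energy (low modes after Grimme, 1 atm) above the reactant at its lowest located minimum at ωB97M-V/def2-TZVP//B3LYP-D3(BJ)/def2-SVP in the gas phase that comes to 16.2 kcal/mol.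

The standard state is the last choice within the kind of energy. In the harmonic treatment, the other standard state gives a barrier in free energy (harmonic, 1 M) above the reactant at its lowest located minimum at ωB97M-V/def2-TZVP//B3LYP-D3(BJ)/def2-SVP in the gas phase that comes to 17.5 kcal/mol. With the low modes after Grimme, it gives a barrier in free energy (low modes after Grimme, 1 M) above the reactant at its lowest located minimum at ωB97M-V/def2-TZVP//B3LYP-D3(BJ)/def2-SVP in the gas phase that comes to 16.2 kcal/mol.

From where is the barrier counted? The minimum at the reactant end of the path is a starting point of its own, and from it the calculation has a barrier in electronic energy above the minimum at the reactant end of the path at ωB97M-V/def2-TZVP//B3LYP-D3(BJ)/def2-SVP in the gas phase that comes to 7.6 kcal/mol.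

The step leads to a reaction energy of -10.4 kcal/mol in electronic energy between the minima at the two ends of the path at ωB97M-V/def2-TZVP//B3LYP-D3(BJ)/def2-SVP in the gas phase. Beside it stands a reaction energy of -12.6 kcal/mol in electronic energy between the minima at the two ends of the path at B3LYP-D3(BJ)/def2-SVP in the gas phase. The calculation also holds a reaction energy of -5.2 kcal/mol in electronic energy between the separate, relaxed molecules of the two sides at ωB97M-V/def2-TZVP//B3LYP-D3(BJ)/def2-SVP in the gas phase. The blind forecast of -18.0 kcal/mol for the reaction energy in electronic energy between the separate, relaxed molecules of the two sides at ωB97M-V/def2-TZVP//B3LYP-D3(BJ)/def2-SVP in the gas phase was 12.8 kcal/mol too low.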